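Imagine you are handed two structures and told which bonds change, at which level and in which medium the answer will be worked out. That is what the forecaster could see in this case. Energies, lengths and bond orders from the calculation stayed out of its sight. So look at the drawing with the same eyes, and let me put it on the board.

Here is the step: `C[C:10]1=[CH:6]CCCC1=O.C[C:9](=[O:5])[O:4][OH:7]>>C[C@:10]12C(=O)CCC[C@H:6]1[O:7]2.C[C:9]([OH:5])=[O:4]`. As drawn, from left to right, this step is an epoxidation of an alkene by a peracid (the Prilezhaev reaction). Partner A is `C[C:10]1=[CH:6]CCCC1=O`, which bears C6 and C10, and partner B is `C[C:9](=[O:5])[O:4][OH:7]`, which bears H7, O4, O5, O7 and C9.

What can you read off the drawing? Partner A is a six-membered ring that holds a ketone and a double bond. C10 carries the methyl group and is joined to the ketone carbon, while C6 carries a hydrogen. In partner B, O7 carries H7 and is joined to O4, and O4 is joined to C9, which also bears O5 as its carbonyl oxygen. What must change? C10-O7, C6-O7 and H7-O5 form, while O7-H7 and O7-O4 break. C10-C6 drops to a single bond, C9-O5 drops to a single bond, and O4-C9 rises to a double bond. The ring product holds a new three-membered ring with one oxygen in it.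

Now listen to the reasoning that came from those structures alone. The forecaster reasoned that the ketone would drain electron density from the double bond. That drain should make partner A a poorer nucleophile and the barrier higher than for simple alkenes. The forecaster thought that the methyl group on C10 would give some density back. It reasoned that C6 would be reluctant to accept the incoming oxygen, so C6-O7 should still be long at the transition state. The forecaster expected O7-O4 to be stretched past its normal length and to be still unbroken there. It guessed a free energy barrier from the balance of ketone and methyl group. The forecaster concluded that a long C6-O7 and a partly broken O7-O4 would make the transition state central.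

Over to the calculation. Is there a saddle point for this step? Yes, and it carries a single imaginary frequency of 428i cm-1. How high does it lie? Energies are given in free energy (harmonic, 1 M) at B3LYP-D3(BJ)/def2-SVP in the gas phase, unless something else is named, and a barrier is counted from the complex of the two partners. The figure for the climb from the complex is a 21.2 kcal/mol barrier in free energy (harmonic, 1 M) above the complex of the two partners at B3LYP-D3(BJ)/def2-SVP in the gas phase. The blind forecast of 24.0 kcal/mol for the barrier in free energy (harmonic, 1 M) above the complex of the two partners at B3LYP-D3(BJ)/def2-SVP in the gas phase came out 2.8 kcal/mol too high. The whole step, from one end of the path to the other, has a reaction energy in free energy (harmonic, 1 M) between the minima at the two ends of the path at B3LYP-D3(BJ)/def2-SVP in the gas phase that comes to -47.7 kcal/mol.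

What does the saddle point look like? Take the bond at C6, where the ring product has C6-O7 measuring 1.44 Å at the product end of the path, and the optimised saddle point has C6-O7 measuring 2.00 Å at the transition state. The forecast of 2.25 Å for C6-O7 came out 0.25 Å too long. Turn to its neighbour at C10, and C10-O7 at the transition state, 2.10 Å, is longer than C6-O7, 2.00 Å. On the oxygen-oxygen bond, the path starts from O7-O4 measuring 1.43 Å at the reactant end of the path and arrives at O7-O4 measuring 1.86 Å at the transition state. The forecast of 1.88 Å for O7-O4 came out 0.02 Å too long, which counts as a hit. And where is the proton? You find O7-H7 measuring 1.02 Å and H7-O5 measuring 1.57 Å.

What does it cost to bring each partner to its geometry at the saddle point? The electronic distortion energy of partner A at B3LYP-D3(BJ)/def2-SVP in the gas phase, 2.0 kcal/mol, is smaller than that of partner B, 29.3 kcal/mol. Against that bill stands an electronic interaction energy of -19.8 kcal/mol between the two distorted partners at the transition state at B3LYP-D3(BJ)/def2-SVP in the gas phase.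

How far has each bond come? By bond order is meant the Wiberg bond order in the IAO basis, by charge the IAO charge. For the two carbon-oxygen bonds, C6-O7 stands at 38% of its change in bond order at the transition state, and C10-O7 stands at 31% of its change in bond order. O7-O4 stands at 50% of its change in bond order. On the proton's side, H7-O5 stands at 15% of its change in bond order, and O7-H7 stands at 14% of its change in bond order. The several forming and breaking bonds have made 29% of their change in bond order on average. The calculation adds a synchronicity of 0.75 at the transition state. Along the path the bonds change in one stage. The blind forecast that the transition state would be central does not hold: this is an early transition state.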